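A: Here is the step: `Fc1cccc(S[C:9]([O:2][CH2:8][CH:5]=[CH2:3])=[S:7])c1>>Fc1cccc(S[C:9](=[O:2])[S:7][CH2:3][CH:5]=[CH2:8])c1`. S7-C3 has to form and O2-C8 has to break. C9-O2 rises to a double bond and S7-C9 drops to a single bond. C8-C5 rises to a double bond and C5-C3 drops to a single bond. The three-carbon chain C8, C5, C3 leaves O2 by one end and reaches S7 by the other. The sulfur that carries the fluorinated ring stays on C9.

A: The step drawn here, read from left to right, is a concerted [3,3] rearrangement of an O-allylic thiono compound to the S-allylic thiolo compound.

A: At the saddle point the reacting atoms form a ring of six atoms, in the boat shape.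

B: How high is that saddle point? Does one number serve for it, or several? And from where is it counted?

A: First the convention: read every energy as electronic energy at ωB97M-V/def2-TZVP on geometries from B3LYP-D3(BJ)/def2-SVP in the gas phase unless the sentence names something else, and every barrier as measured from the reactant at its lowest located minimum. The calculation arrives at a barrier of 31.5 kcal/mol at ωB97M-V/def2-TZVP//B3LYP-D3(BJ)/def2-SVP in the gas phase, in electronic energy, above the reactant at its lowest located minimum.

B: What happens once zero-point energy enters?

A: With it the count comes to a barrier of 30.1 kcal/mol at ωB97M-V/def2-TZVP//B3LYP-D3(BJ)/def2-SVP in the gas phase, in electronic energy with zero-point energy, above the reactant at its lowest located minimum. At B3LYP-D3(BJ)/def2-SVP in the gas phase, electronic energy with zero-point energy in place of electronic energy lowers the barrier, counted from the reactant at its lowest located minimum, by 1.4 kcal/mol.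

B: And enthalpy?

A: Enthalpy comes to a barrier of 29.9 kcal/mol at ωB97M-V/def2-TZVP//B3LYP-D3(BJ)/def2-SVP in the gas phase, in enthalpy, above the reactant at its lowest located minimum. At B3LYP-D3(BJ)/def2-SVP in the gas phase, enthalpy in place of electronic energy lowers the barrier, counted from the reactant at its lowest located minimum, by 1.6 kcal/mol.

B: Free energy next?

A: The harmonic treatment stands at a barrier of 30.3 kcal/mol at ωB97M-V/def2-TZVP//B3LYP-D3(BJ)/def2-SVP in the gas phase, in free energy (harmonic, 1 atm), above the reactant at its lowest located minimum. At B3LYP-D3(BJ)/def2-SVP in the gas phase, free energy (harmonic, 1 atm) in place of electronic energy lowers the barrier, counted from the reactant at its lowest located minimum, by 1.2 kcal/mol.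

B: What is the treatment of low modes after Grimme?

A: Each vibration's entropy is placed between that of a harmonic oscillator and that of a free rotor, the softer the vibration the closer to the rotor, while zero-point energy and enthalpy stay harmonic. For this saddle point that treatment brings a barrier of 30.4 kcal/mol at ωB97M-V/def2-TZVP//B3LYP-D3(BJ)/def2-SVP in the gas phase, in free energy (low modes after Grimme, 1 atm), above the reactant at its lowest located minimum.

B: And the other standard state?

A: The harmonic treatment stands at a barrier of 30.3 kcal/mol at ωB97M-V/def2-TZVP//B3LYP-D3(BJ)/def2-SVP in the gas phase, in free energy (harmonic, 1 M), above the reactant at its lowest located minimum. At B3LYP-D3(BJ)/def2-SVP in the gas phase, free energy (harmonic, 1 M) in place of electronic energy lowers the barrier, counted from the reactant at its lowest located minimum, by 1.2 kcal/mol. The low-mode treatment stands at a barrier of 30.4 kcal/mol at ωB97M-V/def2-TZVP//B3LYP-D3(BJ)/def2-SVP in the gas phase, in free energy (low modes after Grimme, 1 M), above the reactant at its lowest located minimum.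

B: Every figure so far counts from the reactant at its lowest located minimum. Where else can the count start?

A: The path has a reactant end of its own. The calculation counts a barrier of 30.2 kcal/mol at ωB97M-V/def2-TZVP//B3LYP-D3(BJ)/def2-SVP in the gas phase, in electronic energy, above the minimum at the reactant end of the path.

B: Where does the step lead?

A: The step shows a reaction energy of -13.8 kcal/mol at B3LYP-D3(BJ)/def2-SVP in the gas phase, in electronic energy, between the minima at the two ends of the path. It also shows a reaction energy of -14.9 kcal/mol at ωB97M-V/def2-TZVP//B3LYP-D3(BJ)/def2-SVP in the gas phase, in electronic energy, between the minima at the two ends of the path.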